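How far along its path does the saddle point of this step lie, and where does that stand among steps of its kind?

Let us begin at the reactant end of the path, before any bond has started to change. Two molecules stand there, an azide and an alkene, with no bond between them yet. The reaction as drawn is `CC[N:2]=[N+:4]=[N-:9].C[C:5](C)=[CH2:8]>>CC[N:2]1[N:4]=[N:9][C:5](C)(C)[CH2:8]1`. The step drawn here, read from left to right, is a 1,3-dipolar cycloaddition of an azide to an alkene.

Take the azide to begin with, `CC[N:2]=[N+:4]=[N-:9]`. Its chain of three nitrogens runs N2, N4, N9. N2 carries the ethyl group, attached through that group's methylene carbon, and has a double bond to N4. N4 is the middle nitrogen and bears the formal positive charge. N9 is the end nitrogen, bears the formal negative charge and carries no other group.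

Now the alkene, `C[C:5](C)=[CH2:8]`. Its double bond joins C5 and C8. C5 bears two methyl groups and no hydrogen. C8 is a methylene end, with two hydrogens and no other group. So the two carbons of the double bond are unlike, and both methyl groups stand at C5.

Which bonds change? Two bonds form, both between the molecules: N2-C8 forms and N9-C5 forms. This pairs the nitrogen that bears the ethyl group with the methylene end, and the bare end nitrogen with the carbon that bears the two methyl groups. C8-C5 drops to a single bond, and N2-N4 drops to a single bond. In the drawing N4-N9 is a double bond on both sides of the arrow, and the formal charges on N4 and N9 are gone from the product.

No atom leaves and no hydrogen moves: every atom of the two reactants stands in the product, `CC[N:2]1[N:4]=[N:9][C:5](C)(C)[CH2:8]1`. There N2, N4, N9, C5 and C8 are joined in a ring. N2 keeps its ethyl group, C5 keeps its two methyl groups, and C8 keeps its two hydrogens and stands between N2 and C5.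

Between the two ends of the path lies the saddle point, where the reacting atoms form a ring of five atoms. How far have N2-C8 and N9-C5 come at that point?

A bond's progress is the share made of its change in Wiberg bond order from end to end of the path; the energies, electronic, in the gas phase, at B3LYP-D3(BJ)/def2-SVP, count from the complex of the two partners. This step's barrier is 19.8 kcal/mol and its reaction energy -24.1 kcal/mol. At the saddle point N2-C8 measures 2.16 Å (bond order 0.33) and N9-C5 measures 2.18 Å (bond order 0.33). There the two forming bonds have come 34% of their way on the mean; in its class, 434 steps computed alike, the median is 35% and eight of ten lie between 26% and 39%: this step lies inside that span. Cut in two at their median reaction energy, -21.0 kcal/mol, these steps part so: the more downhill half has its saddle points at a median of 34%, the other half at 37%: in this class the bonds have come less far at the saddle points of the more downhill steps; this step is of the more downhill half. Three classes, computed alike and ordered by their median reaction energies, each with that median and, behind it, the median of how far the bonds have come at its saddle points: a 1,3-dipolar cycloaddition of a nitrile oxide to an alkyne, 118 steps: -76.2 kcal/mol, 18%; this step's class, 434 steps: -21.0 kcal/mol, 35%; a cheletropic loss of carbon monoxide from a cyclic ketone to a diene, 333 steps: +28.4 kcal/mol, 58%. A next step of this step's class has 9 points to allow for around the class's median: eight of ten or more of its steps keep within that; less far the more downhill that next step is.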